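On seeing `C/[N:2]=[CH:6]/C.[H]/N=[CH:8]\[NH:3]O>>[H]/N=[CH:8]\[CH:6](C)[N:2](C)[NH:3]O`, the forecaster pictured a four-center insertion, with the carbon-nitrogen double bond of one molecule entering the single bond that joins C8 to N3 in the other. Partner A is `[H]/N=[CH:8]\[NH:3]O`, which bears N3 and C8, and partner B is `C/[CH:6]=[N:2]/C`, which bears N2 and C6. As drawn, partner A carries a hydroxyl group on N3, and C8 also bears a double bond to a further nitrogen. Partner B has a methyl group on N2 and another on C6, and these two atoms are joined by a double bond. In the product C8 is bonded to C6 and N3 is bonded to N2. Two bonds form, C6-C8 and N2-N3, while N3-C8 breaks and C6-N2 drops to a single bond. The reacting atoms C6, C8, N3 and N2 make up a ring of four atoms at the transition state.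

The forecaster judged such a four-membered array thermally unfavourable when synchronous, and it reasoned that the system should relieve this through charge separation. The hydroxyl group on N3 should leave that atom short of electrons as the electrons of N3-C8 move toward carbon. The lone pair of N2 would then be the natural partner to capture N3, and the methyl group on N2 should add donor character. C8 was thought to become carbanion-like, with help from conjugation with its neighbouring double bond, but the appeal to conjugation was mistaken, since C8 is itself part of that bond and its lone pair would lie at right angles to the π system. That carbon should then attack C6, the expected electrophilic site of partner B. The forecaster concluded that C6-C8 should still be long at the transition state, and that N2-N3 should be the shorter of the two distances. The forecaster argued that N3-C8 would have to be substantially elongated before the new bonds could take over, so the transition state should sit central. The forecaster reasoned that giving up a strong carbon-nitrogen single bond for a relatively weak nitrogen-nitrogen bond should be costly, and that the carbanion-like and electron-poor centres should both lie high in energy.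

For the carbon-carbon bond, the calculation sets C6-C8 measuring 1.73 Å at the transition state beside C6-C8 measuring 1.53 Å at the product end of the path. The blind forecast of 2.25 Å for C6-C8 at the transition state was 0.52 Å too long. The nitrogen-nitrogen bond appears as N2-N3 measuring 2.01 Å, set beside N2-N3 measuring 1.36 Å at the product end of the path. The blind forecast of 1.95 Å for N2-N3 at the transition state was 0.06 Å too short, which counts as a hit. Turning to the breaking bond, the path has N3-C8 measuring 1.39 Å at the reactant end of the path, and then N3-C8 measuring 1.59 Å at the transition state.

Bond orders give a second gauge of each change, and by bond order is meant the Wiberg bond order in the IAO basis, by charge the IAO charge, at B3LYP-D3(BJ)/def2-SVP. The ring of four atoms carries a C6-C8 bond order of 0.68 at the transition state, an N2-N3 bond order of 0.43 and an N3-C8 bond order of 0.79. Alongside these stands a C6-N2 bond order of 1.19. Measured against the two ends of the path, C6-C8 stands at 70% of its change in bond order, N2-N3 stands at 38% of its change in bond order and N3-C8 stands at 31% of its change in bond order. The three forming and breaking bonds have made 46% of their change in bond order on average, and the computed structure has a synchronicity of 0.75 at the transition state. The blind forecast that the transition state would be central holds: the transition state is central. As for the course of the path, along the path the bonds change in one stage, and along the path C6-C8 changes before N3-C8. That order goes against the forecaster's guess that N3-C8 would have to be substantially elongated before the new bonds could take over.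

For the energies, energies are given in electronic energy at M06-2X/def2-TZVP//B3LYP-D3(BJ)/def2-SVP in the gas phase, unless something else is named, and a barrier is counted from the complex of the two partners. On the orbital side, the gap from the HOMO of partner B to the LUMO of partner A at B3LYP-D3(BJ)/def2-SVP, 7.3 eV, is larger than the gap from the HOMO of partner A to the LUMO of partner B at B3LYP-D3(BJ)/def2-SVP, 6.9 eV. On the cost of changing shape, the electronic distortion energy of partner B at B3LYP-D3(BJ)/def2-SVP in the gas phase, 24.9 kcal/mol, is smaller than that of partner A, 51.0 kcal/mol. The 51.0 kcal/mol of electronic energy to distort partner A, the 24.9 kcal/mol of electronic energy to distort partner B and the electronic interaction energy of -0.7 kcal/mol between them add up to the barrier of 75.2 kcal/mol in electronic energy above the separated molecules at B3LYP-D3(BJ)/def2-SVP in the gas phase. The step as a whole carries a reaction energy of 17.5 kcal/mol in electronic energy between the minima at the two ends of the path at M06-2X/def2-TZVP//B3LYP-D3(BJ)/def2-SVP in the gas phase. The climb to the transition state comes out as a barrier of 98.4 kcal/mol in electronic energy above the complex of the two partners at M06-2X/def2-TZVP//B3LYP-D3(BJ)/def2-SVP in the gas phase. The blind forecast of 36.0 kcal/mol for the barrier in electronic energy above the complex of the two partners at M06-2X/def2-TZVP//B3LYP-D3(BJ)/def2-SVP in the gas phase was 62.4 kcal/mol too low.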